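`CS/[CH:5]=[CH:3]/[CH:2]=[CH2:4].CCOC[CH:6]=[O:7]`

Six atoms make up the ring in which the bonds change: C5, C3, C2 and C4 of the diene `C=C/C=C/SC`, with C6 and O7 of an aldehyde. For the ethoxy member the reaction is drawn as `CS/[CH:5]=[CH:3]/[CH:2]=[CH2:4].CCOC[CH:6]=[O:7]>>CCOC[C@H:6]1[C@@H:5](SC)[CH:3]=[CH:2][CH2:4][O:7]1`. C5-C6 forms and C4-O7 forms. C6-O7 drops to a single bond, C5-C3 drops to a single bond, C2-C4 drops to a single bond, and C3-C2 rises to a double bond.

What is changed between the two members? The diene stays, and the aldehyde carries a different chain on C6: `CCOC[CH:6]=[O:7]` in the ethoxy member, `COCC[CH:6]=[O:7]` in the methoxymethyl member. Each chain holds three carbons and one oxygen. C6 gains a bond, and the atom joined to it is a methylene carbon in both members. The difference lies one atom beyond that methylene carbon, where the ethoxy member has the oxygen and the methoxymethyl member has a second methylene carbon.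

Does a swap at that distance from C6 reach the barrier? Does it reach the new bonds? Energies are given in electronic energy at ωB97M-V/def2-TZVP//B3LYP-D3(BJ)/def2-SVP in the gas phase and a barrier is counted from the separated molecules, unless something else is named. Going from the methoxymethyl member to the ethoxy member lowers the barrier in electronic energy above the separated molecules at ωB97M-V/def2-TZVP//B3LYP-D3(BJ)/def2-SVP in the gas phase by 1.7 kcal/mol, from 27.1 kcal/mol to 25.4 kcal/mol.

What do the two transition states look like? In each, the six reacting atoms form a ring, and the shape is endo. Here by bond order is meant the Wiberg bond order in the IAO basis, at B3LYP-D3(BJ)/def2-SVP. The transition state is central in both members. C5-C6 ends on the carbon that bears the chain, and C4-O7 ends on the aldehyde oxygen. How far has each of them come, and how evenly? The two members are about the same in the mean share of their change in bond order that the two forming bonds have made, the share of its change in bond order that C5-C6 has made, the share of its change in bond order that C4-O7 has made and the synchronicity, all at the transition state.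

Where does the step end? The ethoxy member arrives at `CCOC[C@@H]1OCC=C[C@@H]1SC`, and the methoxymethyl member at `COCC[C@@H]1OCC=C[C@@H]1SC`. The reaction energy in electronic energy between the separate, relaxed molecules of the two sides at ωB97M-V/def2-TZVP//B3LYP-D3(BJ)/def2-SVP in the gas phase for the methoxymethyl member, -26.2 kcal/mol, is higher than that for the ethoxy member, -28.0 kcal/mol.

One further look at the barrier remains. The barrier in electronic energy above the separated molecules at B3LYP-D3(BJ)/def2-SVP in the gas phase for the ethoxy member, 16.6 kcal/mol, is lower than that for the methoxymethyl member, 21.1 kcal/mol.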